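The hydrogen member: `[CH2:7]=[N+:1]=[N-:3].N#CC[C:8]#[CH:4]>>N#CC[C:8]1=[CH:4][N:3]=[N:1][CH2:7]1`

The phenyl member: `c1ccc([CH:7]=[N+:1]=[N-:3])cc1.N#CC[C:8]#[CH:4]>>N#CC[C:8]1=[CH:4][N:3]=[N:1][C@H:7]1c1ccccc1`

The two reactions shown share their class: either one, taken from left to right as drawn, is a 1,3-dipolar cycloaddition of a diazo compound to an alkyne.

One change separates the two: the phenyl member has a phenyl group on C7, and the hydrogen member has a hydrogen in that place. Left-hand side of each, two molecules: a diazo compound and the same alkyne. In the diazo compound, C7 is double-bonded to N1 and N1 to N3, with a formal positive charge on N1 and a formal negative charge on N3. In the alkyne, C8 and C4 share the triple bond; C4 carries a hydrogen, and C8 carries a methylene bearing the cyano group. Right-hand side of each, one molecule: a ring of five atoms, running C7, C8, C4, N3, N1 and back to C7. Two bonds form in both members, C7-C8 and N3-C4. C8-C4 drops to a double bond, and C7-N1 drops to a single bond. The formal charges on N1 and N3 are gone. Note for later: the phenyl group sits directly on C7, an atom whose bonds change, on both sides. On the left, C7 is the diazo carbon; on the right, it is the ring carbon between N1 and C8.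

Neither kind of energy has structures of its own: structures and harmonic frequencies are those of B3LYP-D3(BJ)/def2-SVP; a difference of 1.0 kcal/mol or less is too close to call; above that, the lower reaction energy is the more negative or less positive one; right-hand side less left-hand side, taken between the separate, relaxed molecules of the two sides: that is either member's reaction energy; neither the level nor the medium changes: each number is a reaction energy at B3LYP-D3(BJ)/def2-SVP in the gas phase; in the zero-point-corrected energy each molecule's electronic energy is raised by the zero-point energy of its harmonic vibrations.

In electronic energy the hydrogen member shows a reaction energy of -55.9 kcal/mol, the phenyl member one of -52.0 kcal/mol, so that the hydrogen member lies 3.9 kcal/mol lower.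

The reaction energies in the zero-point-corrected energy are -50.4 kcal/mol (the hydrogen member) and -47.3 kcal/mol (the phenyl member); the hydrogen member's reaction energy is the lower of the two, by 3.1 kcal/mol.

The phenyl member's reaction energy less the hydrogen member's equals the energy of an exchange on paper, in which the phenyl member's reaction runs forwards and the hydrogen member's backwards.

The hydrogen member's reaction energy shifts by +5.5 kcal/mol between electronic energy and the zero-point-corrected energy; the phenyl member's shifts by +4.7 kcal/mol; the difference was +3.9 kcal/mol and becomes +3.1 kcal/mol: a change of 0.8 kcal/mol.

In this class, where 329 pairs of 315 reactions are counted, by size, reaction energies shift by 4.7 kcal/mol in the median and differences change by 0.2 kcal/mol; eight in ten differences change by no more than 0.5 kcal/mol; ranking is possible in electronic energy for 261 pairs: in the zero-point-corrected energy the ranking comes out the same in 257, opposite in none, too close to call in 4; this pair was itself counted.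

For one more pair from the class, the difference in electronic energy is kept as the estimate in the zero-point-corrected energy, with 0.5 kcal/mol either way covering eight cases out of ten; the ranking is kept in 257 of 261 ranked pairs; the 0.2 kcal/mol of a difference compares with 4.7 kcal/mol for a reaction energy on its own: at least double; whether the harmonic treatment is right in itself, these counts do not say.

This pair: a change of 0.8 kcal/mol in the difference, outside the 0.5 kcal/mol that covers eight pairs in ten; and the hydrogen member keeps the lower reaction energy from electronic energy to the zero-point-corrected energy.

How often such an estimate holds was counted on some computed cases of the class; for further cases it may hold less often.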